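Groups at the reacting atoms, read straight off the drawing of `O=[C:1]=[CH:8]Br.C1CO[CH:5]=[CH:3]C1>>O=[C:1]1[C@H:8](Br)[C@@H:5]2OCCC[C@H:3]12`: bromine and a hydrogen on C8, a doubly bound oxygen on C1, the ring oxygen and a hydrogen on C5, a hydrogen and a ring methylene on C3.

The step drawn here, read from left to right, is a [2+2] cycloaddition of a ketene with an alkene to a cyclobutanone.

The ketene is a short chain: oxygen, C1, C8, with the bromine at the far end. C1 carries two double bonds, one to the oxygen and one to C8, and it has no hydrogen of its own. The alkene is a six-membered ring of five carbons and one oxygen. Its one double bond is C3-C5. The other three ring carbons are methylene groups, a chain running from the ring oxygen round to C3.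

Two bonds form, both between the two molecules. C8-C5 forms, joining the bromine-bearing carbon of the ketene to the ring carbon that holds the oxygen. C1-C3 forms, joining the carbonyl carbon to the ring carbon that holds the methylene chain. C8-C1 drops to a single bond, and C3-C5 drops to a single bond. No bond breaks as drawn: the carbon-oxygen double bond at C1 stays, and the bromine and the hydrogens stay on their carbons.

New in the product is a four-membered ring of C1, C8, C5 and C3, fused to the six-membered ring at C3 and C5; C1 is now a ring ketone carbon, and C8, C5 and C3 each carry a drawn stereo mark.

B3LYP-D3(BJ)/def2-SVP, gas phase, for energies, geometries and harmonic frequencies alike; in this class two molecules meet at the saddle point, and both barriers count from the separated molecules.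

The energy that vibrations keep at absolute zero, the zero-point energy, differs between starting point and saddle point: that difference is added.

In electronic energy 3.6 kcal/mol, with zero-point energy 5.5 kcal/mol: this reaction's correction comes to +1.9 kcal/mol.

86 reactions counted for the class: a median correction of +1.4 kcal/mol, four in five between +0.9 kcal/mol and +1.9 kcal/mol.

Adding 1.4 kcal/mol to the electronic barrier of each of these reactions gave the one with zero-point energy to within 0.5 kcal/mol in at least four cases in five: the margin to keep.

3.6 kcal/mol plus 1.4 kcal/mol makes 5.0 kcal/mol; computed: 5.5 kcal/mol; the gap, 0.5 kcal/mol, lies inside the margin.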